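`[H]/[N:4]=[CH:8]/C.C[CH:3]1O[CH:5]1[OH:7]`

A methyl group and a hydrogen sit on C8 of the imine, a single hydrogen sits on its nitrogen N4, and on the epoxide a methyl group sits on C3, next to C5, which carries the hydroxyl oxygen O7: `[H]/[N:4]=[CH:8]/C.C[CH:3]1O[CH:5]1[OH:7]>>C[CH:8]([NH2:4])[CH:3](C)O[CH:5]=[O:7]`. Sorted by what happens to the bonds, this step stands with steps that start from two molecules, from a public data set, recomputed at one level, in which likewise a carbon-carbon bond forms, a hydrogen-nitrogen bond forms, a carbon-carbon bond breaks, a hydrogen-oxygen bond breaks, a carbon-oxygen single bond becomes a double bond and a carbon-nitrogen double bond becomes a single bond. The class takes in which changing bonds share an atom and leaves out all else in a structure; in size the members go up to 10 non-hydrogen atoms. One molecule, `[H]/[N:4]=[CH:8]/C`, is an open-chain imine whose one multiple bond lies between C8 and N4. The other, `C[CH:3]1O[CH:5]1[OH:7]`, is an epoxide, a three-membered ring of C3, C5 and an unlabelled oxygen, and C5 bears that ring oxygen, O7 and one hydrogen. In the step, C5-C3 breaks, which opens the epoxide ring at its carbon-carbon edge, and C3-C8 forms between the ring carbon and the imine carbon. O7-H7 breaks and H7-N4 forms in the same step. C5-O7 rises to a double bond, and C8-N4 drops to a single bond. At the saddle point the reacting atoms C3, C8, N4, H7, O7 and C5 form a ring of six atoms. The product, `C[CH:8]([NH2:4])[CH:3](C)O[CH:5]=[O:7]`, is a formate ester: its new C3-C8 bond is the backbone, C8 bears an amino group that holds H7, and C3 bears the ester oxygen of the formate group, whose carbon C5 carries the carbonyl oxygen O7. One level throughout, B3LYP-D3(BJ)/def2-SVP, geometries and harmonic frequencies included; 298.15 K, ideal gases at 1 atm each; in this class two molecules meet at the saddle point; each barrier is taken from the separated molecules. From electronic to Gibbs free energy a barrier adds three changes: zero-point energy, thermal enthalpy, and entropy times minus the temperature. This step has an electronic barrier of 23.2 kcal/mol; in free energy it stands at 36.1 kcal/mol: a correction of +12.9 kcal/mol. Two molecules become one unit at the saddle point, so free motion turns into vibration: the entropy term alone comes to +13.2 kcal/mol. Four in five of 129 counted steps of the class show a correction from +9.9 kcal/mol to +12.4 kcal/mol, median +11.1 kcal/mol; this step's correction lies over that range. For a further step of the class: its electronic barrier plus 11.1 kcal/mol, margin 1.3 kcal/mol: enough in at least four of five counted steps. Applied here the rule yields 34.3 kcal/mol, the calculation 36.1 kcal/mol; that leaves 1.8 kcal/mol, which is outside the margin. B3LYP-D3(BJ)/def2-SVP puts this step's electronic barrier too low: on the same geometries ωB97M-V/def2-TZVP gives 33.4 kcal/mol.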